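`C[Si](C)(C)[N:5]=[N+:9]=[N-:7].COC[CH:3]=[CH2:1]>>COC[C@H:3]1[N:5]([Si](C)(C)C)[N:9]=[N:7][CH2:1]1`

`C[Si](C)(C)[N:5]=[N+:9]=[N-:7].CC(=O)O[CH:3]=[CH2:1]>>CC(=O)O[C@@H:3]1[N:5]([Si](C)(C)C)[N:9]=[N:7][CH2:1]1`

The pair shown is made of two reactions of a single class: each time, from left to right as drawn, a 1,3-dipolar cycloaddition of an azide to an alkene.

The methoxymethyl member and the acetoxy member share one left-hand partner, trimethylsilyl azide, with silicon on N5 and a nitrogen chain N5, N9, N7 that has a formal plus on N9 and a formal minus on N7. They also share the reacting end of the alkene: a terminal methylene C1 double-bonded to C3, which carries one hydrogen and one substituent. The alkene on the left of the methoxymethyl member is allyl methyl ether; the one on the left of the acetoxy member is vinyl acetate. The right-hand side of each reaction is a single molecule, with a five-membered ring made of N5, N9, N7, C1 and C3. Two new bonds close that ring: N5-C3 and N7-C1. The C3-C1 double bond drops to a single bond, and N5-N9 drops to a single bond. The formal charges on N9 and N7 are gone. The one group changed is the one on C3: methoxymethyl in one member, acetoxy in the other. The methoxymethyl group is joined to C3 through its methylene carbon, the acetoxy group through its ester oxygen. On both sides of each reaction that group stands directly on C3, an atom whose bonds change; on the right, C3 is a ring carbon bonded to N5.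

What is compared throughout is the electronic reaction energy in the gas phase; a reaction energy is, for both members, the difference between the separate, relaxed molecules of the two sides, left-hand side subtracted from right-hand side; the structures of reactants and products were optimised once, at B3LYP-D3(BJ)/def2-SVP, and both levels use them; lower means further towards the negative; at 1.0 kcal/mol or less apart, two reaction energies are too close to call.

The methoxymethyl member has a reaction energy of -26.0 kcal/mol at B3LYP-D3(BJ)/def2-SVP, the acetoxy member one of -27.0 kcal/mol; with a difference of 1.0 kcal/mol no lower member is named.

For the reaction energy at B3LYP-D3(BJ)/def2-TZVP the calculation returns -18.0 kcal/mol for the methoxymethyl member and -19.9 kcal/mol for the acetoxy member: the acetoxy member is lower in reaction energy by 1.9 kcal/mol.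

Run the acetoxy member's reaction forwards and the methoxymethyl member's backwards, on paper: the energy of that exchange is the acetoxy member's reaction energy less the methoxymethyl member's.

Between B3LYP-D3(BJ)/def2-SVP and B3LYP-D3(BJ)/def2-TZVP the shifts in reaction energy are +8.0 kcal/mol for the methoxymethyl member, +7.1 kcal/mol for the acetoxy member; the difference was -1.0 kcal/mol and becomes -1.9 kcal/mol: a change of 0.9 kcal/mol.

In this class, where 837 pairs of 758 reactions are counted, 0.5 kcal/mol is the median size of a difference's change, 6.8 kcal/mol that of a reaction energy's shift; in eight pairs out of ten the change is 1.0 kcal/mol or less; 574 pairs can be ranked at B3LYP-D3(BJ)/def2-SVP, and at B3LYP-D3(BJ)/def2-TZVP the ranking is unchanged in 490, reversed in 1 and lost, as too close, in 83; this pair is one of the pairs counted for the class.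

On a further pair from this class, the difference at B3LYP-D3(BJ)/def2-SVP serves as the estimate at B3LYP-D3(BJ)/def2-TZVP, to within 1.0 kcal/mol eight times out of ten; the lower member stays the lower in 490 of 574 pairs that can be ranked; single reaction energies are shifted at least twice as much, 6.8 kcal/mol against 0.5 kcal/mol in the median; the counts compare one setting with the other and give no verdict on either level.

This pair: a change of 0.9 kcal/mol in the difference, within the 1.0 kcal/mol that covers eight pairs in ten; the call is too close at B3LYP-D3(BJ)/def2-SVP; at B3LYP-D3(BJ)/def2-TZVP the lower reaction energy belongs to the acetoxy member.

How often such an estimate holds was counted on some computed cases of the class; for further cases it may hold less often.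

B3LYP-D3(BJ)/def2-TZVP puts the reaction energies too high: on the same geometries ωB97M-V/def2-TZVP gives -27.4 kcal/mol for the methoxymethyl member and -30.0 kcal/mol for the acetoxy member.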